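Every time I read about this imine step, "the barrier" seems to be a different number, so which one is it?

Two bonds have to be made in `C/[N+:9]([CH2-:7])=[CH:5]\C#N.C/[CH:8]=[N:1]/C>>C[N:9]1[CH2:7][C@H:8](C)[N:1](C)[C@@H:5]1C#N`: C5-N1 and C7-C8. No bond is drawn as breaking outright, and N1-C8 and C5-N9 each drop to a single bond. Look at the partners one at a time. The dipole `[CH2-:7]/[N+:9](C)=[CH:5]/C#N` has its positive charge drawn on N9 and its negative charge on C7, and C5, doubly bonded to N9, carries the cyano group. The imine `C/[CH:8]=[N:1]/C` brings the double bond between C8 and N1, with a methyl group on each of those atoms. C5 and C7 are the two ends of the dipole, so the new bonds tie both imine atoms in between them. The product `C[C@H]1CN(C)[C@@H](C#N)N1C` holds a five-membered ring.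

The step drawn here, read from left to right, is a 1,3-dipolar cycloaddition of an azomethine ylide to an imine.

Between the two ends of this step stands a saddle point of endo shape. How high is it? From where do we count its height? And does that height hold when other levels are applied to the same geometries?

We need a convention to begin with: unless the sentence names something else, read every energy as electronic energy at ωB97M-V/def2-TZVP on geometries from B3LYP-D3(BJ)/def2-SVP in the gas phase and every barrier as measured from the separated molecules. The calculation gives the step a barrier of 8.6 kcal/mol at ωB97M-V/def2-TZVP//B3LYP-D3(BJ)/def2-SVP in the gas phase, in electronic energy, above the separated molecules.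

The two partners also form a complex, and that minimum is a starting point of its own. Counted from there, the same saddle point has a barrier of 15.6 kcal/mol at ωB97M-V/def2-TZVP//B3LYP-D3(BJ)/def2-SVP in the gas phase, in electronic energy, above the complex of the two partners.

How far apart do the two zeros lie at the level of the geometries? In the calculation, counted from the complex of the two partners the barrier in electronic energy at B3LYP-D3(BJ)/def2-SVP in the gas phase is 10.2 kcal/mol higher than counted from the separated molecules. One caution: in a basis of this size each partner borrows the other's basis functions once the two are close, which lowers the complex and the transition state by a few kcal/mol against the separated molecules (basis-set superposition).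

Now keep the geometries as they are and change only the energy evaluated on them. Set side by side, the barrier in electronic energy above the separated molecules in the gas phase, always with the saddle point and the minima on both sides as optimised at B3LYP-D3(BJ)/def2-SVP, comes to 5.0 kcal/mol at B3LYP-D3(BJ)/def2-SVP, 7.3 kcal/mol at M06-2X/6-311+G(d,p), 3.7 kcal/mol at PBE0-D3(BJ)/def2-SVP, 6.5 kcal/mol at PBE0-D3(BJ)/def2-TZVP and 8.6 kcal/mol at ωB97M-V/def2-TZVP.

Each of these can also be held against the geometry's own level, one at a time. From B3LYP-D3(BJ)/def2-SVP to M06-2X/6-311+G(d,p)//B3LYP-D3(BJ)/def2-SVP the barrier, counted from the separated molecules, rises by 2.3 kcal/mol; both barriers are in electronic energy in the gas phase. Next, from B3LYP-D3(BJ)/def2-SVP to PBE0-D3(BJ)/def2-SVP//B3LYP-D3(BJ)/def2-SVP the barrier, counted from the separated molecules, falls by 1.3 kcal/mol; both barriers are in electronic energy in the gas phase. The third comparison is this: from B3LYP-D3(BJ)/def2-SVP to PBE0-D3(BJ)/def2-TZVP//B3LYP-D3(BJ)/def2-SVP the barrier, counted from the separated molecules, rises by 1.5 kcal/mol; both barriers are in electronic energy in the gas phase.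

That leaves the question of where the path ends, once the ring has closed.

The step shows a -31.9 kcal/mol reaction energy at B3LYP-D3(BJ)/def2-SVP in the gas phase, in electronic energy, between the minima at the two ends of the path.

The path ends with a -42.7 kcal/mol reaction energy at ωB97M-V/def2-TZVP//B3LYP-D3(BJ)/def2-SVP in the gas phase, in electronic energy, between the minima at the two ends of the path.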